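To the forecaster, the step looked like an unassisted insertion, and it reasoned that nothing would mediate the exchange of bonds. The reactants are `[C-:2]#[O+:1]` and `C=[C:6](C(=O)O)[N:4](C)C`, and the product is `C=[C:6](C(=O)O)[C:2](=[O:1])[N:4](C)C`. Read off the drawn structures, the carbon C2 of the small reactant appears in the product between C6 and N4. C2-C6 forms, N4-C2 forms, and N4-C6 breaks. The three reacting atoms C2, N4 and C6 make up a ring of three atoms at the transition state.

The forecaster reasoned that C2 would have to offer its lone pair to one neighbour and an empty orbital to the other within that tight ring. It thought that the dimethylamino nitrogen could reach toward C2 as a donor. The forecaster argued that the lone pair of N4 should be spread into the alkene and the acid carbonyl, and that this spreading would strengthen the very bond that has to break, but it was mistaken about the carbonyl, which is cross-conjugated, so the lone pair can spread only into the alkene. It judged the small reactant to be a poor partner for both roles at once. The forecaster concluded that the barrier should be that of a costly, unassisted three-centre insertion. On the look of the saddle point, the forecaster reasoned that the bond to be lost would be strong, and that the new bonds would gain their full strength only with the amide in place. It therefore expected a late transition state. The forecaster pictured N4-C6 as strongly stretched there, and it pictured N4-C2 as close to a full single bond, somewhat longer than in the amide product.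

The RGD1 data set gives the saddle point and the energies: electronic energies at B3LYP-D3/TZVP in the gas phase, each side as the set optimised it, each molecule on its own. Ours, on the set's geometries, are the bond orders (Wiberg, IAO basis) and the IAO charges, at B3LYP-D3(BJ)/def2-SVP. The set assigned the saddle point to this reaction with a trained classifier, and it reports no path followed from it at a DFT level.

The geometry of the three-membered ring comes next. The calculation gives 1.77 Å for C2-C6 and 1.56 Å for N4-C2 and 1.72 Å for N4-C6 at the transition state. For the two bonds at nitrogen, N4-C6 at the transition state, 1.72 Å, is longer than N4-C2, 1.56 Å. The bond orders describe the same ring: the calculation gives C2-C6 with a bond order of 0.57 at the transition state, N4-C2 with a bond order of 0.83 and N4-C6 with a bond order of 0.63. For the carbon-oxygen bond the calculation gives C2-O1 with a bond order of 1.91. On how far each bond has come: C2-C6 has made 61% of its change in bond order, and N4-C2 has made 71% of its change in bond order. For the breaking bond, N4-C6 has made 45% of its change in bond order. Over the whole ring, on average the three forming and breaking bonds stand at 59% of their change in bond order. The calculation also gives a synchronicity of 0.88 at the transition state. The charges on the ring atoms are found as C2 with a charge of 0.20 e at the transition state, C6 with a charge of 0.04 e and N4 with a charge of -0.07 e.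

With the geometry in hand, the question is how high this saddle point stands. The calculation gives a barrier above the separate reactants that comes to 74.1 kcal/mol. For the step as a whole it gives a -21.4 kcal/mol reaction energy. For the way back it gives a reverse barrier of 95.5 kcal/mol above the product.

The verdicts can now be set down item by item. On the height: the blind forecast of 50.0 kcal/mol for the barrier was 24.1 kcal/mol too low. On the forming bond at nitrogen: the blind forecast of 1.55 Å for N4-C2 at the transition state was 0.01 Å too short, which counts as a hit. On the breaking bond: the forecast of 2.05 Å for N4-C6 was 0.33 Å too long. On the position of the saddle point: the blind forecast that the transition state would be late does not hold: the saddle point is central.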